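Bonds to make in `CC1(C)CC(=O)[N-:7][N+:1]1=[CH2:9].N#CC[N:6]=[CH2:8]>>CC1(C)CC(=O)[N:7]2[N:1]1[CH2:9][CH2:8][N:6]2CC#N`: C9-C8 and N7-N6. Nothing drawn breaks outright, but C9-N1 drops to a single bond and C8-N6 drops to a single bond. The step drawn here, read from left to right, is a 1,3-dipolar cycloaddition of an azomethine imine to an imine. This way round is one of two ways in which these two partners could add; calculation alone does not settle which way such partners take in an experiment. Partner A is `[CH2:9]=[N+:1]1[N-:7]C(=O)CC1(C)C`, which bears N1, N7 and C9, and partner B is `[CH2:8]=[N:6]CC#N`, which bears N6 and C8.

Now the neighbours of the reacting atoms. Partner A carries a five-membered ring. In that ring N7 sits beside the carbonyl carbon and N1 beside the carbon with two methyl groups, and C9 is a methylene end on N1. In partner B, C8 is also a methylene end, and N6 bears the cyanomethyl group. The product is two five-membered rings sharing a nitrogen-nitrogen bond.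

Terms for later me: by bond order is meant the Wiberg bond order in the IAO basis, by charge the IAO charge, at B3LYP-D3(BJ)/def2-SVP.

Open questions. Do both new bonds come from one passage over a single saddle point, or does an intermediate lie between? Which bond has come further at the saddle point? Which partner hands over charge? What does it cost to bend each partner into shape?

On the first one, along the path the bonds change in one stage, and the saddle point has a single imaginary frequency of 412i cm-1. The optimised structure shows 1.87 Å for C9-C8 and 2.41 Å for N7-N6 at the transition state. The finished ring has C9-C8 measuring 1.53 Å at the product end of the path and N7-N6 measuring 1.41 Å.

How far has each bond come? C9-C8 stands at 58% of its change in bond order at the transition state, and N7-N6 stands at 26% of its change in bond order. C9-C8 is further along than N7-N6 at the transition state, and along the path C9-C8 changes before N7-N6. Where does the saddle point lie between the two ends? The transition state is central, with a synchronicity of 0.61 at the transition state.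

Which way does charge go? Partner A has given up 0.13 e of charge at the transition state, and partner B has taken up 0.13 e of charge at the transition state.

How high is the climb? Unless something else is named, barriers are counted from the separated molecules and given in electronic energy, in the gas phase, at ωB97M-V/def2-TZVP//B3LYP-D3(BJ)/def2-SVP. The path computed for this step runs through the endo saddle point. The calculation gives a barrier of 20.9 kcal/mol in electronic energy above the separated molecules at ωB97M-V/def2-TZVP//B3LYP-D3(BJ)/def2-SVP in the gas phase.

And the bending? The electronic distortion energy of partner A at B3LYP-D3(BJ)/def2-SVP in the gas phase, 15.8 kcal/mol, and that of partner B, 16.4 kcal/mol, are about the same. The two bent partners then meet with an electronic interaction energy of -18.6 kcal/mol between the two distorted partners at the transition state at B3LYP-D3(BJ)/def2-SVP in the gas phase.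

Where does the step end? The two sides differ by a reaction energy of -23.0 kcal/mol in electronic energy between the separate, relaxed molecules of the two sides at ωB97M-V/def2-TZVP//B3LYP-D3(BJ)/def2-SVP in the gas phase.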